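In the structures `CO[C:10]1=[CH:7][CH2:8][CH2:9][CH:12]=[C:2]1C.[CH2:1]=[CH2:11]>>CO[c:10]1[cH:7][cH:8][cH:9][cH:12][c:2]1C.[CH3:1][CH3:11]`, C8 and C9 are neighbouring ring carbons, and H8 and H9 sit on them. C8 is bonded to C7 and C9 to C12, and these two carbons are doubly bonded to C10 and C2. The methoxy group stands on C10 and the methyl group on C2, each two ring bonds from the carbon that carries a moving hydrogen. C1 and C11 carry hydrogens alone. As drawn, from left to right, this step is a transfer of two hydrogens from a dihydroarene to an alkene, drawn as one step. Partner A is `CO[C:10]1=[CH:7][CH2:8][CH2:9][CH:12]=[C:2]1C`, which bears C2, H8, H9, C7, C8, C9, C10 and C12, and partner B is `[CH2:1]=[CH2:11]`, which bears C1 and C11.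

Two bonds must form, H8-C1 and H9-C11, and two must break, H8-C8 and C9-H9. C1-C11 drops to a single bond, and C8-C9 gains double-bond character. Do the two hydrogens travel as a pair, or does one go ahead of the other? How far has each bond come when the saddle point is reached? Which partner gives up electrons, and what does it cost to bend each into shape? How high is the step, and where does it end?

The optimised transition state has H8-C1 at 1.46 Å and H9-C11 at 1.47 Å and H8-C8 at 1.30 Å and C9-H9 at 1.30 Å at the transition state. For comparison, the path has H8-C8 measuring 1.10 Å at the reactant end of the path and C9-H9 measuring 1.11 Å. For the forming bonds, the path has H8-C1 measuring 1.10 Å at the product end of the path and H9-C11 measuring 1.10 Å. For the degree of change, the charges are IAO charges and the bond orders are of Wiberg's kind, in the IAO basis, at B3LYP-D3(BJ)/def2-SVP. On average the four forming and breaking bonds stand at 41% of their change in bond order at the transition state, and the transition state is central. Within each pair, along the path H9-C11 and H8-C1 change together, and along the path H8-C8 and C9-H9 change together. Across the four forming and breaking bonds the calculation has a synchronicity of 0.98 at the transition state. Along the path the bonds change in one stage.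

On the direction of electron flow, partner A has given up 0.12 e of charge at the transition state, and partner B has taken up 0.12 e of charge at the transition state. Energies now enter the discussion, and here the level is ωB97M-V/def2-TZVP//B3LYP-D3(BJ)/def2-SVP in the gas phase, energies are told in electronic energy and a barrier is measured from the separated molecules, save where something else is named. For the frontier orbitals of the two molecules, the gap from the HOMO of partner B to the LUMO of partner A at B3LYP-D3(BJ)/def2-SVP, 7.1 eV, is larger than the gap from the HOMO of partner A to the LUMO of partner B at B3LYP-D3(BJ)/def2-SVP, 5.6 eV. The cost of bending each partner comes next: the 32.5 kcal/mol of electronic energy to distort partner A, the 10.7 kcal/mol of electronic energy to distort partner B and the electronic interaction energy of -19.2 kcal/mol between them add up to the barrier of 24.0 kcal/mol in electronic energy above the separated molecules at B3LYP-D3(BJ)/def2-SVP in the gas phase. For the height of the step, the calculation arrives at a barrier of 35.3 kcal/mol above the separated molecules, in electronic energy at ωB97M-V/def2-TZVP//B3LYP-D3(BJ)/def2-SVP in the gas phase. The computed step closes with a -38.6 kcal/mol reaction energy between the separate, relaxed molecules of the two sides, in electronic energy at ωB97M-V/def2-TZVP//B3LYP-D3(BJ)/def2-SVP in the gas phase.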